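Exam question: in the step `COCC[C:1]#[CH:4].C1CO[BH:6]O1>>COCC/[CH:1]=[CH:4]/[B:6]1OCCO1`, which bonds are made and broken, and what are the molecules on each side?

Two bonds have to be made, C4-B6 and C1-H6, and one has to be broken, B6-H6. As drawn, from left to right, this step is a hydroboration of an alkyne by a free monomeric borane, boron and hydrogen adding to one side over four centres. On the left stand two molecules. One is an alkyne: a methoxy group sits on a chain of two methylene groups, and that chain ends at the triple bond C4-C1. C1 carries the chain, and C4, the end of the molecule, carries one hydrogen. The other molecule is a cyclic borane. Its ring has five members: one boron, two oxygens and two methylene carbons. B6 has three neighbours, the two ring oxygens and H6. On the right stands a single molecule, an alkenyl boronate ester. H6 passes from B6 to C1. C4 now carries B6 and its own hydrogen, and C1 carries the former H6 and the chain. C4-C1 is drawn as a double bond on this side, where the left side has a triple bond. The drawing places the chain on C1 and the boron ring on C4 trans across that double bond.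

Electronic energies in the gas phase are used throughout; the two levels differ in how the energy is computed, not in the structures: the geometries are those of B3LYP-D3(BJ)/def2-SVP; reaction energies are differences between the separate, relaxed molecules of the two sides. For this step the calculation gives a reaction energy of -52.0 kcal/mol at B3LYP-D3(BJ)/def2-SVP and of -47.6 kcal/mol at B3LYP-D3(BJ)/def2-TZVP; that is a shift of +4.4 kcal/mol. For this class (104 counted steps), the same change of level shifts the reaction energy by +4.4 kcal/mol in the median, by +4.0 kcal/mol to +5.3 kcal/mol in eight of ten; this step is among those counted and lies inside that span. Given a further step of the class, the reaction energy at B3LYP-D3(BJ)/def2-TZVP is estimated as the one at B3LYP-D3(BJ)/def2-SVP plus 4.4 kcal/mol, give or take 0.9 kcal/mol, that span's farthest reach from its median; that margin is on the change of level alone. On this step -52.0 kcal/mol plus 4.4 kcal/mol gives -47.6 kcal/mol, which is the value computed at B3LYP-D3(BJ)/def2-TZVP to the tenth.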